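In `O=c1o[cH:7][cH:6][cH:4][cH:5]1.C/[CH:3]=[CH:9]\CO>>C[C@@H:3]1[C@H:7]2OC(=O)[C@H:5]([CH:4]=[CH:6]2)[C@@H:9]1CO` the bonds to be made are C5-C9 and C7-C3, while C5-C4, C6-C7 and C9-C3 drop to single bonds and C4-C6 rises to a double bond. The step drawn here, read from left to right, is a Diels-Alder reaction of a 2-pyrone with an alkene. The pyrone is a six-membered ring that holds one oxygen and a carbonyl carbon beside it: C5 stands next to the carbonyl carbon, C7 next to the ring oxygen, and C4 and C6 lie between them, each of these ring carbons bearing one hydrogen. The alkene carries a methyl group on C3 and a hydroxymethyl group on C9, drawn cis across C9-C3, and each of these two carbons bears one hydrogen. The carbon with the hydroxymethyl group joins C5, and the carbon with the methyl group joins C7. New in the product is a six-membered carbocycle through C3, C7, C6, C4, C5 and C9, spanned between C5 and C7 by the lactone bridge of the carbonyl carbon and the oxygen. C5 and C7 are now bridgeheads, each bearing one hydrogen. Both barriers are electronic energies in the gas phase, counted from the separated molecules, on geometries from B3LYP-D3(BJ)/def2-SVP. This step's barrier is 15.0 kcal/mol at B3LYP-D3(BJ)/def2-SVP and 18.5 kcal/mol at B3LYP-D3(BJ)/def2-TZVP: it moves by +3.5 kcal/mol. Among the 180 steps of its class computed alike the median move is +4.8 kcal/mol; between +4.0 kcal/mol and +6.1 kcal/mol lie eight of ten: this step lies under the lower end of that span. For a next step computed alike expect the barrier at B3LYP-D3(BJ)/def2-TZVP within 1.3 kcal/mol of its barrier at B3LYP-D3(BJ)/def2-SVP plus the class's median: in the class itself that held for eight of ten or more of the steps. This step itself: 15.0 kcal/mol at B3LYP-D3(BJ)/def2-SVP against 18.5 kcal/mol at B3LYP-D3(BJ)/def2-TZVP, 3.5 kcal/mol apart; with the median added 19.8 kcal/mol, 1.3 kcal/mol apart: within the allowance; that allowance is the span's longer side from the median: a step can lie beyond the end nearer the median and within the allowance. This step is not among the 180 steps counted.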